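Can you walk me through this reaction, bond by bond?

Gladly, and let us take it slowly, because the drawing alone tells us a good deal. Here is the reaction: `[BH3-:4][NH3+:3].FC(F)[C:6](c1ccco1)=[O:1]>>[BH2:4][NH2:3].FC(F)[C@@H:6](c1ccco1)[OH:1]`

Start on the left with `[BH3-:4][NH3+:3]`. Boron B4 is joined to nitrogen N3. B4 carries three hydrogens and a negative formal charge, one of them being H4. N3 carries three hydrogens and a positive formal charge, one of them being H3. Next comes `FC(F)[C:6](c1ccco1)=[O:1]`. On C6 sit O1, held by a double bond, a difluoromethyl group and a furan ring. As drawn, C6 and O1 carry no hydrogen.

The step drawn here, read from left to right, is a transfer of two hydrogens from an amine borane to a carbonyl group.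

Now compare the two sides of the drawing. H3 leaves N3 for O1, and H4 leaves B4 for C6. Two bonds form, H3-O1 and H4-C6, and two break, H3-N3 and B4-H4. C6-O1 drops to a single bond. C6 keeps its difluoromethyl group and its furan ring, and B4 and N3 stay joined, each with two hydrogens left.

The drawing leaves two things open: where the transition state lies, and whether the bonds change together or one after the other. For those we turn to the calculation, and two conventions come with it. Bond orders are Wiberg bond orders in the IAO basis. What follows is electronic energy at B3LYP-D3(BJ)/def2-SVP in the gas phase wherever nothing else is named, with each barrier counted from the complex of the two partners.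

The path runs in one stage. Take H3 and H4 and the bonds around them. At 24% of the stretch of the path in which the bonds change the electronic energy at B3LYP-D3(BJ)/def2-SVP in the gas phase is 6.8 kcal/mol above the complex of the two partners, with H3-O1 at 1.60 Å (bond order 0.13), H4-C6 at 1.75 Å (0.15), H3-N3 at 1.05 Å (0.76), B4-H4 at 1.25 Å (0.77).

Where does the transition state lie? The transition state comes at 43% of the stretch of the path in which the bonds change. The climb to it comes out as a barrier in electronic energy above the complex of the two partners at B3LYP-D3(BJ)/def2-SVP in the gas phase that comes to 9.2 kcal/mol. Beside it stands a barrier in electronic energy above the complex of the two partners at ωB97M-V/def2-TZVP//B3LYP-D3(BJ)/def2-SVP in the gas phase that comes to 11.2 kcal/mol.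

How far have the bonds come at that point? Judged by how far the bond changes have come at the transition state, 37% on average (under 40% early, over 60% late), the transition state is early; the per cent of the stretch says where it lies on the way, which is another measure.

Do H3-O1 and H3-N3 change together or one after the other? Along the path H3-O1 and H3-N3 change together.

And how do the bonds at H4 compare with H3-N3 at the transition state? H4-C6 is further along than H3-N3 at the transition state, and B4-H4 is further along than H3-N3 at the transition state.

Now look again at H3 between N3 and O1, and at H4 between B4 and C6. At 50% of the stretch of the path in which the bonds change the electronic energy at B3LYP-D3(BJ)/def2-SVP in the gas phase is 6.7 kcal/mol above the complex of the two partners, with H3-O1 at 1.20 Å (bond order 0.47), H4-C6 at 1.26 Å (0.58), H3-N3 at 1.30 Å (0.42), B4-H4 at 1.48 Å (0.33).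

Note that the point at 50% of that stretch is not the path's end: its energy stands 24.9 kcal/mol above the minimum at the product end of the path. The path as a whole has a reaction energy in electronic energy between the minima at the two ends of the path at B3LYP-D3(BJ)/def2-SVP in the gas phase that comes to -18.2 kcal/mol.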